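`CO[CH2:4][C:5][Cl:2]`

Let us start with what is on the board. C4 carries a methoxy group and two hydrogens, one of them H4. Its neighbour C5 carries a chlorine and has no other substituent. We write the step out: `CO[CH2:4][C:5][Cl:2]>>CO/[CH:4]=[CH:5]/[Cl:2]`. Reading across, C4 keeps the methoxy group and one hydrogen, while C5 now bears the chlorine and the former H4. H4-C5 forms, H4-C4 breaks, and C4-C5 rises to a double bond.

The step drawn here, read from left to right, is a 1,2-shift of hydrogen in a singlet carbene.

How high is the saddle point between these two structures? And what becomes of that height when we change the kind of energy, or the place where we begin to count?

We fix our convention: what follows is electronic energy at ωB97M-V/def2-TZVP on geometries from B3LYP-D3(BJ)/def2-SVP in the gas phase wherever nothing else is named, with each barrier counted from the reactant at its lowest located minimum. For this shift of H4 the calculation gives a 4.7 kcal/mol barrier in electronic energy above the reactant at its lowest located minimum at ωB97M-V/def2-TZVP//B3LYP-D3(BJ)/def2-SVP in the gas phase.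

Now we walk through the kinds of energy one at a time. Our first stop is zero-point energy, where we write a 3.1 kcal/mol barrier in electronic energy with zero-point energy above the reactant at its lowest located minimum at ωB97M-V/def2-TZVP//B3LYP-D3(BJ)/def2-SVP in the gas phase. Enthalpy is the next stop, and there the calculation has a 2.9 kcal/mol barrier in enthalpy above the reactant at its lowest located minimum at ωB97M-V/def2-TZVP//B3LYP-D3(BJ)/def2-SVP in the gas phase.

The free energy of activation is the difference in free energy between the transition state and the reactant, the quantity that transition-state theory places in the exponent of a rate constant. Here we find a 3.5 kcal/mol barrier in free energy (harmonic, 1 atm) above the reactant at its lowest located minimum at ωB97M-V/def2-TZVP//B3LYP-D3(BJ)/def2-SVP in the gas phase. Treating the low modes differently gives a 3.4 kcal/mol barrier in free energy (low modes after Grimme, 1 atm) above the reactant at its lowest located minimum at ωB97M-V/def2-TZVP//B3LYP-D3(BJ)/def2-SVP in the gas phase. Then we change the standard state, and the board carries a 3.5 kcal/mol barrier in free energy (harmonic, 1 M) above the reactant at its lowest located minimum at ωB97M-V/def2-TZVP//B3LYP-D3(BJ)/def2-SVP in the gas phase. With both changes in place, we have a 3.4 kcal/mol barrier in free energy (low modes after Grimme, 1 M) above the reactant at its lowest located minimum at ωB97M-V/def2-TZVP//B3LYP-D3(BJ)/def2-SVP in the gas phase.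

From where have we been counting? Each of these numbers starts at the reactant at its lowest located minimum. The minimum at the reactant end of the path is a starting point of its own, and from there the calculation gives a 4.6 kcal/mol barrier in electronic energy above the minimum at the reactant end of the path at ωB97M-V/def2-TZVP//B3LYP-D3(BJ)/def2-SVP in the gas phase.

Where does the step lead, in energy? The path shows a -65.1 kcal/mol reaction energy in electronic energy between the minima at the two ends of the path at B3LYP-D3(BJ)/def2-SVP in the gas phase. It also shows a -60.8 kcal/mol reaction energy in electronic energy between the minima at the two ends of the path at ωB97M-V/def2-TZVP//B3LYP-D3(BJ)/def2-SVP in the gas phase.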